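Start with what sits on the reacting atoms: `C[CH2:8][OH:3].COC(OC)[C:4](C(F)(F)F)=[O:2]>>C[CH:8]=[O:3].COC(OC)[C@H:4](C(F)(F)F)[OH:2]`. C8 carries a methyl group, a further hydrogen, H8 and the hydroxyl oxygen O3 with its H3. C4 is the carbonyl carbon of the ketone, double-bonded to O2, and it bears a trifluoromethyl group and a carbon with two methoxy groups.

Which bonds change? H8-C8 and O3-H3 break, while H8-C4 and H3-O2 form. C8-O3 rises to a double bond and C4-O2 drops to a single bond. As drawn, from left to right, this step is an uncatalysed transfer of two hydrogens from an alcohol to a carbonyl group.

What should such a step cost? The forecaster reasoned that a hydride and a proton moving with no metal template would suffer poor alignment and charge separation. It expected the trifluoromethyl group and the acetal carbon to make C4 a better hydride acceptor and so to bring the barrier down somewhat. The carbonyl at O2 should be a poor one and the new carbonyl at O3 a normal one, so the forecaster expected the exchange to run downhill.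

How high is the saddle point, then? Unless the sentence names something else, read every energy as electronic energy at ωB97M-V/def2-TZVP on geometries from B3LYP-D3(BJ)/def2-SVP in the gas phase and every barrier as measured from the separated molecules. The calculation finds a 20.0 kcal/mol barrier at ωB97M-V/def2-TZVP//B3LYP-D3(BJ)/def2-SVP in the gas phase, in electronic energy, above the separated molecules. The blind forecast of 38.0 kcal/mol for the barrier in electronic energy above the separated molecules at ωB97M-V/def2-TZVP//B3LYP-D3(BJ)/def2-SVP in the gas phase was 18.0 kcal/mol too high.

From where is that climb counted? The two partners also form a complex, the minimum at the reactant end of the path. The saddle point then has a 26.7 kcal/mol barrier at ωB97M-V/def2-TZVP//B3LYP-D3(BJ)/def2-SVP in the gas phase, in electronic energy, above the complex of the two partners. The gap between the two zeros can be read at the level of the geometries as well. Counted from the complex of the two partners the barrier in electronic energy at B3LYP-D3(BJ)/def2-SVP in the gas phase is 9.8 kcal/mol higher than counted from the separated molecules. The depth of the complex is no sharp number here: in a double-zeta basis close partners borrow each other's basis functions, and that lowers both the complex and the transition state by a few kcal/mol against the separated molecules.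

What does a change of level do while the geometries stay put? The barrier in electronic energy above the separated molecules in the gas phase, always with the saddle point and the minima on both sides as optimised at B3LYP-D3(BJ)/def2-SVP, comes to 9.6 kcal/mol at B3LYP-D3(BJ)/def2-SVP, 13.9 kcal/mol at B3LYP-D3(BJ)/6-31G(d), 19.0 kcal/mol at M06-2X/def2-TZVP, 7.5 kcal/mol at PBE0-D3(BJ)/def2-SVP and 20.0 kcal/mol at ωB97M-V/def2-TZVP. Each shift is taken against the level of the geometries. First, in electronic energy in the gas phase, the change from B3LYP-D3(BJ)/def2-SVP to B3LYP-D3(BJ)/6-31G(d)//B3LYP-D3(BJ)/def2-SVP raises the barrier, counted from the separated molecules, by 4.3 kcal/mol. Next, in electronic energy in the gas phase, the change from B3LYP-D3(BJ)/def2-SVP to M06-2X/def2-TZVP//B3LYP-D3(BJ)/def2-SVP raises the barrier, counted from the separated molecules, by 9.4 kcal/mol. Finally, in electronic energy in the gas phase, the change from B3LYP-D3(BJ)/def2-SVP to PBE0-D3(BJ)/def2-SVP//B3LYP-D3(BJ)/def2-SVP lowers the barrier, counted from the separated molecules, by 2.1 kcal/mol.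

Where does the step lead? The step has a reaction energy of -11.1 kcal/mol at ωB97M-V/def2-TZVP//B3LYP-D3(BJ)/def2-SVP in the gas phase, in electronic energy, between the separate, relaxed molecules of the two sides. The blind forecast of -10.0 kcal/mol for the reaction energy in electronic energy between the separate, relaxed molecules of the two sides at ωB97M-V/def2-TZVP//B3LYP-D3(BJ)/def2-SVP in the gas phase was 1.1 kcal/mol too high, which counts as a hit. The path has a reaction energy of -12.5 kcal/mol at ωB97M-V/def2-TZVP//B3LYP-D3(BJ)/def2-SVP in the gas phase, in electronic energy, between the minima at the two ends of the path. The same path has a reaction energy of -13.3 kcal/mol at B3LYP-D3(BJ)/def2-SVP in the gas phase, in electronic energy, between the minima at the two ends of the path.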